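`F[C:2]([CH:1]=[CH2:5])=[CH2:9].C[C:4]#[C:8]C#N>>C[C:4]1=[C:8](C#N)[CH2:9][C:2](F)=[CH:1][CH2:5]1`

`Fc1ccc([C:2]([CH:1]=[CH2:5])=[CH2:9])cc1.C[C:4]#[C:8]C#N>>C[C:4]1=[C:8](C#N)[CH2:9][C:2](c2ccc(F)cc2)=[CH:1][CH2:5]1`

The two reactions drawn here belong to one class: read from left to right, each is a Diels-Alder reaction with an alkyne as the dienophile.

The single change between the two structures is the group on C2: the fluoro member has a fluorine atom there, and the 4-fluorophenyl member has a benzene ring bonded through one ring carbon, with a fluorine atom on the ring carbon opposite. The rest of the drawing is the same in both reactions. The diene is a chain of four carbons, C9, C2, C1 and C5, with double bonds C2-C9 and C5-C1; C9 and C5 are its two methylene ends, and C1 bears one hydrogen. The dienophile is an alkyne with the triple bond C4-C8, a methyl group on C4 and a cyano group on C8. Two bonds form, C5-C4 and C9-C8, and no bond breaks as drawn. C5-C1 and C2-C9 drop to single bonds, C1-C2 rises to a double bond, and C4-C8 drops to a double bond. The changed group stands on C2, an atom that takes part in neither new bond; C2 is directly bonded to C9, one end of the new bond C9-C8. Each product is a ring of six carbons with double bonds C1-C2 and C4-C8, and with C5 and C9 as its two methylene groups. The methyl group stays on C4, the cyano group on C8 and the changed group on C2.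

Every barrier below is an electronic energy at B3LYP-D3(BJ)/def2-SVP; the energies in both media rest on the geometries optimised in the gas phase; two barriers that lie 1.0 kcal/mol or less apart count as too close to call; both members' barriers are counted from the separated molecules. For the fluoro member the barrier in the gas phase is 19.4 kcal/mol, for the 4-fluorophenyl member it is 15.4 kcal/mol; the gap is 4.0 kcal/mol, and the lower barrier is the 4-fluorophenyl member's. In a conductor-like polarizable continuum model of acetonitrile, the fluoro member has a barrier of 18.9 kcal/mol and the 4-fluorophenyl member one of 15.2 kcal/mol; the 4-fluorophenyl member's is the lower by 3.7 kcal/mol. The fluoro member's barrier moves by -0.5 kcal/mol from the gas phase to the conductor-like model of acetonitrile, the 4-fluorophenyl member's by -0.2 kcal/mol: the gap (the 4-fluorophenyl member's barrier less the fluoro member's) goes from -4.0 kcal/mol to -3.7 kcal/mol and so moves by 0.3 kcal/mol. With 195 pairs of 214 reactions of this class counted, by size, the median move is 0.7 kcal/mol for a barrier and 0.5 kcal/mol for a gap, and eight gaps of ten move by 0.9 kcal/mol or less; the order that is called in the gas phase, in 122 pairs, stands in the conductor-like model of acetonitrile in 108, is turned round in none and is too close to call in 14; this pair is among those counted. Where a further pair of the class comes in, the gap in the gas phase carries over to the conductor-like model of acetonitrile as it is, within 0.9 kcal/mol in eight cases of ten; a barrier by itself moves by 0.7 kcal/mol in the median, more than a gap (0.5 kcal/mol) but less than twice as far; these numbers are on the change of medium alone, not on how true the continuum model is. This pair's own move of the gap, 0.3 kcal/mol, lies within the 0.9 kcal/mol that covers eight cases of ten; the pair's order holds: the 4-fluorophenyl member has the lower barrier in the gas phase and in the conductor-like model of acetonitrile.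

How often such an estimate holds was counted on some computed cases of the class; for further cases it may hold less often.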